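Read off the drawn reactant `C/[N:7]=[C:6](C)/[C:9](C)=[CH:3]\N`, the reacting atoms make up a chain of four: N7, C6, C9 and C3. N7 carries a methyl group, C6 and C9 each carry a methyl group, and C3 carries an amino group and one hydrogen. The chain is drawn with double bonds at its two ends and a single bond in the middle.

Both paths change the same four bonds. C3-N7 forms, and a ring of four atoms closes. C9-C3 drops to a single bond. C6-C9 rises to a double bond. C6-N7 drops to a single bond. The whole event on path 1 is written `C/[N:7]=[C:6](C)/[C:9](C)=[CH:3]\N>>C[N:7]1[C@@H:3](N)[C:9](C)=[C:6]1C`. The two paths are one and the same reaction, with the product drawn in two ways. Path 1 ends at `C[C:9]1=[C:6](C)[N:7](C)[C@H:3]1N`, in which the new stereocentre at C3 bears a descriptor. Path 2 ends at `C[C:9]1=[C:6](C)[N:7](C)[CH:3]1N`, the same ring with C3 left without a descriptor. The reaction gives both enantiomers, and any gap between the numbers for the two paths comes only from the shapes of the structures computed, not from the hand or stereo mark drawn.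

What would one expect from these structures alone? The forecaster reasoned that the bond event was identical on the two paths and that only the descriptor at C3 set their drawings apart. It reasoned that the reactant was achiral, so the two senses of ring closure should lead to mirror-image transition structures and mirror-image products. Mirror images should have equal electronic energies where nothing chiral is present, and the forecaster held that a ring drawn without a descriptor would be one of the same two mirror forms. The forecaster thought that the substituents could tell the two apart in no way. Any residual gap was expected to come only from differing starting conformers or from the saddle search.

How far has the new bond come at each saddle point? For what follows, the bond orders are of Wiberg's kind, in the IAO basis, at B3LYP-D3(BJ)/def2-SVP. The calculation gives that C3-N7 has made 37% of its change in bond order at the transition state of path 1, and that C3-N7 has made 37% of its change in bond order at the transition state of path 2. On the position along the path, the transition state is early in both paths.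

The heights come next, and a convention is needed for them: unless something else is named, an energy here is an electronic energy at ωB97M-V/def2-TZVP on geometries from B3LYP-D3(BJ)/def2-SVP in the gas phase, and a barrier is counted from the minimum at the reactant end of the path. On the barriers, the blind forecast that the two barriers would come out about the same holds: the barrier in electronic energy above the minimum at the reactant end of the path at ωB97M-V/def2-TZVP//B3LYP-D3(BJ)/def2-SVP in the gas phase on path 1, 48.6 kcal/mol, and that on path 2, 48.6 kcal/mol, are about the same. Between the ends of the paths the calculation finds that the reaction energy in electronic energy between the minima at the two ends of the path at ωB97M-V/def2-TZVP//B3LYP-D3(BJ)/def2-SVP in the gas phase on path 1, 18.7 kcal/mol, and that on path 2, 18.7 kcal/mol, are about the same. At the level of the geometries themselves the calculation gives a barrier on path 1 of 48.7 kcal/mol in electronic energy above the minimum at the reactant end of the path at B3LYP-D3(BJ)/def2-SVP in the gas phase. Its counterpart is a barrier on path 2 of 48.7 kcal/mol in electronic energy above the minimum at the reactant end of the path at B3LYP-D3(BJ)/def2-SVP in the gas phase.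

A caution belongs ahead of any verdict: of the levels tried, only one in two puts the same path lower. As for the verdict, path 1 and path 2 lie too close to rank, and since they are the same reaction there is no winner to name. For the gap itself, with its level named alongside, the calculation finds that the barrier in electronic energy above the minimum at the reactant end of the path at ωB97M-V/def2-TZVP//B3LYP-D3(BJ)/def2-SVP in the gas phase of path 2 and that of path 1 lie 0.0 kcal/mol apart, which counts as about the same.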